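`N#CC[C@@H:2]1[CH2:8][C@H:4]2[CH:11]=[CH:7][C@@H:3]1[CH:1]=[CH:10]2>>N#CC[CH:2]=[CH2:8].[cH:4]1[cH:11][cH:7][cH:3][cH:1][cH:10]1`

`N#Cc1ccc([C@@H:2]2[CH2:8][C@H:4]3[CH:11]=[CH:7][C@@H:3]2[CH:1]=[CH:10]3)cc1>>N#Cc1ccc([CH:2]=[CH2:8])cc1.[cH:4]1[cH:11][cH:7][cH:3][cH:1][cH:10]1`

Each of the two reactions drawn here, read from left to right, is a retro-Diels-Alder loss of an alkene from a bicyclooctadiene to an arene.

The cyanomethyl member and the 4-cyanophenyl member share one skeleton: three two-carbon bridges joining the ring-junction carbons C3 and C4. One bridge is the saturated pair C2 and C8, where C8 is a plain methylene carbon and C2 carries one hydrogen and the varied group. The other two bridges are alkenes, C1-C10 and C11-C7, with C1 and C7 attached to C3, and C10 and C11 attached to C4.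

In both members, the two bonds that break are C4-C8 and C3-C2, and nothing forms between atoms that were unbonded. C2-C8 rises to a double bond, so the saturated bridge comes off as an alkene. The six atoms C3, C1, C10, C4, C11 and C7 remain as a benzene ring.

The one change is the group on C2. The cyanomethyl member has a methylene carbon there, bearing a cyano group. The 4-cyanophenyl member has a benzene ring there, with the cyano group at the ring position opposite the point of attachment. Either group sits directly on a reacting atom: C2 is one end of the C3-C2 bond that breaks.

Each member gives benzene and a terminal alkene, with C8 as its methylene end. C2 keeps the cyanomethyl group in one alkene and the 4-cyanophenyl group in the other.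

All barriers here come from one level, B3LYP-D3(BJ)/def2-SVP, in the gas phase; no lower barrier is named where the two lie within 1.0 kcal/mol; a barrier means, for both members, the height above the reactant at its lowest located minimum; one set of geometries, from B3LYP-D3(BJ)/def2-SVP, serves both kinds of energy, and the harmonic frequencies come from there too; a zero-point-corrected energy holds the electronic energy and the zero-point energy of the harmonic vibrations.

In electronic energy the barrier is 28.6 kcal/mol for the cyanomethyl member and 22.6 kcal/mol for the 4-cyanophenyl member: the 4-cyanophenyl member has the lower barrier, by 6.0 kcal/mol.

For the cyanomethyl member the barrier in the zero-point-corrected energy is 26.0 kcal/mol, for the 4-cyanophenyl member it is 20.2 kcal/mol: the 4-cyanophenyl member has the lower barrier, by 5.8 kcal/mol.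

The cyanomethyl member's barrier moves by -2.6 kcal/mol from electronic energy to the zero-point-corrected energy, the 4-cyanophenyl member's by -2.4 kcal/mol; the gap between the two, counted as the 4-cyanophenyl member's barrier less the cyanomethyl member's, changes from -6.0 kcal/mol to -5.8 kcal/mol, by 0.2 kcal/mol.

Over 130 counted pairs, made of 110 reactions of this class, the median size of a barrier's move is 2.6 kcal/mol, that of a gap's move 0.1 kcal/mol; 0.3 kcal/mol or less is the move of eight gaps in ten; 61 of the pairs have a gap that is called in electronic energy: in the zero-point-corrected energy the order is kept in 61 of these, turned round in none and too close to call in none; this pair is among those counted.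

With a further pair of the class in view, take the gap in electronic energy as the estimate of the gap in the zero-point-corrected energy, usually to within 0.3 kcal/mol; a single barrier is another matter: its median move, 2.6 kcal/mol, is at least twice the gap's, 0.1 kcal/mol; what is counted is what the change of the kind of energy does to a pair's gap, not the error of the harmonic treatment.

This pair's gap moves by 0.2 kcal/mol, within the allowance of 0.3 kcal/mol; the order of the two holds, with the 4-cyanophenyl member the lower in electronic energy as in the zero-point-corrected energy.

How often such an estimate holds was counted on some computed cases of the class; for further cases it may hold less often.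

Outside that comparison, on the same geometries, the more reliable ωB97M-V/def2-TZVP gives electronic barriers of 35.6 kcal/mol for the cyanomethyl member and 31.3 kcal/mol for the 4-cyanophenyl member.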